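`Br[c:4]1[cH:9][cH:3]o[cH:8]1.C[N:1]=[O:2]`

Six atoms make up the ring in which the bonds change: N1, O2, C8, C4, C9 and C3. The furan `Br[c:4]1[cH:9][cH:3]o[cH:8]1` brings the four carbons, with bromine on C4 and the ring oxygen joining C3 to C8, and `C[N:1]=[O:2]` brings N1 and O2. Two bonds form, C3-N1 and C8-O2. In the product `C[N:1]1[O:2][C@H:8]2O[C@@H:3]1[CH:9]=[C:4]2Br` the bond N1-O2 drops to a single bond, and C9-C4 is drawn as the one double bond left among the carbons. The transition state is endo.

How high does the saddle point lie, and how does that height depend on the way it is counted? One convention comes first: energies are given in electronic energy at ωB97M-V/def2-TZVP//B3LYP-D3(BJ)/def2-SVP in the gas phase, unless something else is named, and a barrier is counted from the separated molecules. Under it the step has a barrier of 19.7 kcal/mol in electronic energy above the separated molecules at ωB97M-V/def2-TZVP//B3LYP-D3(BJ)/def2-SVP in the gas phase.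

What does zero-point energy do to this number? With it included, the calculation gives a barrier of 21.9 kcal/mol in electronic energy with zero-point energy above the separated molecules at ωB97M-V/def2-TZVP//B3LYP-D3(BJ)/def2-SVP in the gas phase.

And the enthalpy? Here the same saddle point stands at a barrier of 20.8 kcal/mol in enthalpy above the separated molecules at ωB97M-V/def2-TZVP//B3LYP-D3(BJ)/def2-SVP in the gas phase.

How large is the step to free energy? As computed, going from electronic energy to free energy (harmonic, 1 atm) at B3LYP-D3(BJ)/def2-SVP in the gas phase raises the barrier, counted from the separated molecules, by 15.4 kcal/mol. The result is a barrier of 35.1 kcal/mol in free energy (harmonic, 1 atm) above the separated molecules at ωB97M-V/def2-TZVP//B3LYP-D3(BJ)/def2-SVP in the gas phase.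

Does the treatment of soft vibrations matter? In the treatment after Grimme, each vibration's entropy lies between that of a harmonic oscillator and that of a free rotor, nearer to the rotor the softer the vibration is, while zero-point energy and enthalpy stay harmonic. Treated this way, the step shows a barrier of 35.2 kcal/mol in free energy (low modes after Grimme, 1 atm) above the separated molecules at ωB97M-V/def2-TZVP//B3LYP-D3(BJ)/def2-SVP in the gas phase.

What does the standard state change? With the other standard state the value is a barrier of 33.3 kcal/mol in free energy (low modes after Grimme, 1 M) above the separated molecules at ωB97M-V/def2-TZVP//B3LYP-D3(BJ)/def2-SVP in the gas phase.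

What do other levels give on the same geometries? Side by side, the barrier in electronic energy above the separated molecules in the gas phase, always with the saddle point and the minima on both sides as optimised at B3LYP-D3(BJ)/def2-SVP, comes to 14.4 kcal/mol at B3LYP-D3(BJ)/def2-SVP, 17.9 kcal/mol at B3LYP-D3(BJ)/def2-TZVP, 11.2 kcal/mol at PBE0-D3(BJ)/def2-SVP, 17.7 kcal/mol at ωB97X-D/def2-SVP and 19.7 kcal/mol at ωB97M-V/def2-TZVP. Against the geometry's own level, going from B3LYP-D3(BJ)/def2-SVP to B3LYP-D3(BJ)/def2-TZVP//B3LYP-D3(BJ)/def2-SVP, in electronic energy in the gas phase, raises the barrier, counted from the separated molecules, by 3.6 kcal/mol. With another functional, going from B3LYP-D3(BJ)/def2-SVP to PBE0-D3(BJ)/def2-SVP//B3LYP-D3(BJ)/def2-SVP, in electronic energy in the gas phase, lowers the barrier, counted from the separated molecules, by 3.2 kcal/mol. With a third, going from B3LYP-D3(BJ)/def2-SVP to ωB97X-D/def2-SVP//B3LYP-D3(BJ)/def2-SVP, in electronic energy in the gas phase, raises the barrier, counted from the separated molecules, by 3.4 kcal/mol.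

What do the continuum models do? For acetonitrile, going from the gas phase to a conductor-like polarizable continuum model of acetonitrile at B3LYP-D3(BJ)/def2-SVP, in electronic energy, moves the barrier, counted from the separated molecules, by 0.5 kcal/mol, which counts as about the same, and going from the gas phase to the SMD (solvation model based on density) continuum model of acetonitrile at B3LYP-D3(BJ)/def2-SVP, in electronic energy, lowers the barrier, counted from the separated molecules, by 1.5 kcal/mol. For toluene, going from the gas phase to a conductor-like polarizable continuum model of toluene at B3LYP-D3(BJ)/def2-SVP, in electronic energy, moves the barrier, counted from the separated molecules, by 0.2 kcal/mol, which counts as about the same, and going from the gas phase to the SMD (solvation model based on density) continuum model of toluene at B3LYP-D3(BJ)/def2-SVP, in electronic energy, moves the barrier, counted from the separated molecules, by 0.8 kcal/mol, which counts as about the same.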